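Two bonds change in `O=CC[N:8]1CCCC1.C#C[CH2:6][Br:9]>>C#C[CH2:6][N+:8]1(CC=O)CCCC1.[Br-:9]`: N8-C6 forms and C6-Br9 breaks. The step drawn here, read from left to right, is a Menshutkin reaction (an amine with an alkyl halide). N8 starts with three carbon neighbours and ends with four, carrying a formal positive charge. C6 is the methylene carbon beside the alkyne, and Br9 leaves it as bromide. The amine is a five-membered ring with a side chain that ends in an aldehyde. Two neutral molecules go in; a cation and an anion come out. As someone who plans reactions from quoted barriers, I want to know what such a figure stands for. How high is the barrier? Which kind of energy does the figure belong to? Where does the count begin?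

Start with the plain convention: barriers are counted from the separated molecules; the geometries were optimised in that medium too; unless something else is named they are given in electronic energy, in a conductor-like polarizable continuum model of acetonitrile, at ωB97M-V/def2-TZVP//B3LYP-D3(BJ)/ma-def2-SVP (with p functions on hydrogen). On that basis the step carries a barrier of 11.2 kcal/mol in electronic energy above the separated molecules at ωB97M-V/def2-TZVP//B3LYP-D3(BJ)/ma-def2-SVP (with p functions on hydrogen) in a conductor-like polarizable continuum model of acetonitrile. Next in line comes a barrier of 12.4 kcal/mol in electronic energy with zero-point energy above the separated molecules at ωB97M-V/def2-TZVP//B3LYP-D3(BJ)/ma-def2-SVP (with p functions on hydrogen) in a conductor-like polarizable continuum model of acetonitrile. Then there is a barrier of 12.3 kcal/mol in enthalpy above the separated molecules at ωB97M-V/def2-TZVP//B3LYP-D3(BJ)/ma-def2-SVP (with p functions on hydrogen) in a conductor-like polarizable continuum model of acetonitrile. The calculation also provides a barrier of 24.7 kcal/mol in free energy (harmonic, 1 atm) above the separated molecules at ωB97M-V/def2-TZVP//B3LYP-D3(BJ)/ma-def2-SVP (with p functions on hydrogen) in a conductor-like polarizable continuum model of acetonitrile.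

The treatment of low modes after Grimme gives each vibration an entropy between that of a harmonic oscillator and that of a free rotor, the softer the vibration the closer to the rotor, while zero-point energy and enthalpy stay harmonic. That treatment gives a barrier of 25.5 kcal/mol in free energy (low modes after Grimme, 1 atm) above the separated molecules at ωB97M-V/def2-TZVP//B3LYP-D3(BJ)/ma-def2-SVP (with p functions on hydrogen) in a conductor-like polarizable continuum model of acetonitrile. The standard state is the remaining choice among the kinds of energy. The harmonic treatment gives a barrier of 22.8 kcal/mol in free energy (harmonic, 1 M) above the separated molecules at ωB97M-V/def2-TZVP//B3LYP-D3(BJ)/ma-def2-SVP (with p functions on hydrogen) in a conductor-like polarizable continuum model of acetonitrile. The treatment after Grimme gives a barrier of 23.6 kcal/mol in free energy (low modes after Grimme, 1 M) above the separated molecules at ωB97M-V/def2-TZVP//B3LYP-D3(BJ)/ma-def2-SVP (with p functions on hydrogen) in a conductor-like polarizable continuum model of acetonitrile.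

Now the starting point. The separated molecules are one zero, and the complex of the two partners is another. Counted from that complex, the step has a barrier of 13.3 kcal/mol in electronic energy above the complex of the two partners at ωB97M-V/def2-TZVP//B3LYP-D3(BJ)/ma-def2-SVP (with p functions on hydrogen) in a conductor-like polarizable continuum model of acetonitrile. The harmonic treatment gives a barrier of 16.2 kcal/mol in free energy (harmonic, 1 M) above the complex of the two partners at ωB97M-V/def2-TZVP//B3LYP-D3(BJ)/ma-def2-SVP (with p functions on hydrogen) in a conductor-like polarizable continuum model of acetonitrile. The treatment after Grimme gives a barrier of 15.0 kcal/mol in free energy (low modes after Grimme, 1 M) above the complex of the two partners at ωB97M-V/def2-TZVP//B3LYP-D3(BJ)/ma-def2-SVP (with p functions on hydrogen) in a conductor-like polarizable continuum model of acetonitrile.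

How far apart do the two zeros lie? Counted from the complex of the two partners the barrier in electronic energy at B3LYP-D3(BJ)/ma-def2-SVP (with p functions on hydrogen) in a conductor-like polarizable continuum model of acetonitrile is 3.6 kcal/mol higher than counted from the separated molecules. The depth of the complex is no sharp number here: in a double-zeta basis close partners borrow each other's basis functions, and that lowers both the complex and the transition state by a few kcal/mol against the separated molecules.

Where does the step lead? The end of the path holds the cation, with N8 bonded to four carbons, and bromide. The path shows a reaction energy in electronic energy between the minima at the two ends of the path at B3LYP-D3(BJ)/ma-def2-SVP (with p functions on hydrogen) in a conductor-like polarizable continuum model of acetonitrile that comes to -23.5 kcal/mol. The calculation reports a reaction energy in electronic energy between the minima at the two ends of the path at ωB97M-V/def2-TZVP//B3LYP-D3(BJ)/ma-def2-SVP (with p functions on hydrogen) in a conductor-like polarizable continuum model of acetonitrile that comes to -23.2 kcal/mol.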